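`COC(OC)[C:2]1=[C:3](Cl)[C:1](=O)[C:7](=[O:6])[N:5]1C>>COC(OC)/[C:2]([C:3](Cl)=[C:1]=O)=[N:5]\C.[C-:7]#[O+:6]`

`C[N:5]1[C:7](=[O:6])[C:1](=O)[C:3](Cl)=[C:2]1c1c(F)c(F)c(F)c(F)c1F>>C/[N:5]=[C:2](\c1c(F)c(F)c(F)c(F)c1F)[C:3](Cl)=[C:1]=O.[C-:7]#[O+:6]`

The two reactions drawn here belong to one class: read from left to right, each is a loss of carbon monoxide from a pyrrole-2,3-dione to an imidoylketene.

One thing differs between the two structures: the group on C2, dimethoxymethyl in the dimethoxymethyl member and pentafluorophenyl in the pentafluorophenyl member. The rest of the drawing is common to both members, so one walk through it will do. Each reactant is a five-membered ring of one nitrogen and four carbons. Going round it: N5 carries a methyl group and is bonded to C2 and C7; C7 is a carbonyl carbon with O6 as its oxygen; C1, bonded to C7, is a second carbonyl carbon; C3 carries chlorine and is bonded to C1; C3 and C2 share the ring's double bond. Two bonds break, N5-C7 and C7-C1, and none forms. That takes C7 and O6 out of the ring as a separate molecule. In that molecule, C7-O6 rises to a triple bond; in the remaining chain, N5-C2 rises to a double bond, C1-C3 rises to a double bond and C3-C2 drops to a single bond. Now the varied group. In the dimethoxymethyl member it is one carbon bearing a hydrogen and two methoxy groups; in the pentafluorophenyl member it is a benzene ring carrying five fluorines. Either way it is bonded to C2, an atom on neither breaking bond, next to N5, which loses its bond to C7, and two bonds from C7. The products are carbon monoxide, from C7 and O6, and an open-chain imidoylketene: N5 keeps its methyl group, the imine carbon C2 keeps the varied group, C3 keeps its chlorine, and C1 is the ketene carbon with its oxygen.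

Both members' barriers are counted from the reactant at its lowest located minimum; all barriers here are electronic energies in the gas phase; no structure is optimised anew for either level: the geometries are those of B3LYP-D3(BJ)/def2-SVP; two barriers that lie 1.0 kcal/mol or less apart count as too close to call.

The barriers at B3LYP-D3(BJ)/def2-SVP are 52.9 kcal/mol for the dimethoxymethyl member and 48.2 kcal/mol for the pentafluorophenyl member; the gap is 4.7 kcal/mol, and the lower barrier is the pentafluorophenyl member's.

At B3LYP-D3(BJ)/def2-TZVP the barrier is 48.4 kcal/mol for the dimethoxymethyl member and 43.1 kcal/mol for the pentafluorophenyl member, a gap of 5.3 kcal/mol with the pentafluorophenyl member as the lower.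

The change from B3LYP-D3(BJ)/def2-SVP to B3LYP-D3(BJ)/def2-TZVP moves the dimethoxymethyl member's barrier by -4.5 kcal/mol and the pentafluorophenyl member's by -5.1 kcal/mol; the gap between the two, counted as the pentafluorophenyl member's barrier less the dimethoxymethyl member's, changes from -4.7 kcal/mol to -5.3 kcal/mol, by 0.6 kcal/mol.

Taking the counted pairs of the class together, 218 pairs of 155 reactions, by size, the median move is 5.1 kcal/mol for a barrier and 0.3 kcal/mol for a gap, and eight gaps of ten move by 0.5 kcal/mol or less; among the 152 pairs with a called gap at B3LYP-D3(BJ)/def2-SVP the order is the same at B3LYP-D3(BJ)/def2-TZVP for 139, the other way round for none and too close to call for 13; the count takes in this pair too.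

Turning to a further pair of the class, the gap at B3LYP-D3(BJ)/def2-TZVP is usually found within 0.5 kcal/mol of the gap at B3LYP-D3(BJ)/def2-SVP; the barriers themselves move at least twice as far: 5.1 kcal/mol in the median against 0.3 kcal/mol; these numbers are on the change of level alone, not on how true either level is.

Worked on this pair: a move of 0.6 kcal/mol, beyond the allowance of 0.5 kcal/mol; the order of the two holds, with the pentafluorophenyl member the lower at B3LYP-D3(BJ)/def2-SVP as at B3LYP-D3(BJ)/def2-TZVP.

How often such an estimate holds was counted on some computed cases of the class; for further cases it may hold less often.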